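`C/[C:2](=[N:9]/[NH:6]N)[CH:7](C)C`

I start with what is drawn. C2 carries a methyl group, the isopropyl carbon C7 and a double bond to N9. C2 has no hydrogen on it. C7 holds two methyl groups and one hydrogen of its own. N9 is joined to N6, and N9 has no hydrogen either. N6 carries H6 and an amino group. Those are the neighbours of the reacting atoms. Now the reaction as drawn: `C/[C:2](=[N:9]/[NH:6]N)[CH:7](C)C>>C[CH2:7]C.C[C-:2]=[N+:9]=[N:6]N`.

One molecule on the left, two on the right. I read it atom by atom. H6 starts on N6 and ends on C7. The atoms between them in the drawing run N6, N9, C2, C7. The isopropyl carbon leaves as propane. The other fragment keeps C2, N9, N6 and the amino group. It has a formal minus on C2 and a formal plus on N9. Now I commit to the list of bonds. C7-H6 forms. C7-C2 breaks. N6-H6 breaks. N6-N9 rises to a double bond. That is the whole change, and I have it fixed.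

What could one expect from these structures alone? I set down what a forecaster expected. The forecaster reasoned that a carbon-carbon single bond would be cut with little in return. Only a new carbon-hydrogen bond and a strengthened nitrogen-nitrogen bond would pay for it. The forecaster argued that the leaving fragment would be a high-energy species. The forecaster thought that the amino group on N6 would trim the cost by donation into the cationic nitrogen. The forecaster inferred a barrier figure from these costs. The forecaster pictured a single transition state with no intermediate, which would give one stage. The forecaster reasoned that products high in energy would make the transition state late and product-like. The forecaster thought that N6-H6 would loosen first as H6 set off toward C7, and that C7-H6 would be completed only once C7-C2 had largely given way.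

That is the forecast on the table. I add nothing of my own to it. I go to the calculation.

I fix the terms: barriers are counted from the minimum at the reactant end of the path; unless something else is named they are given in electronic energy, in the gas phase, at B3LYP-D3(BJ)/def2-SVP. One more term: by bond order is meant the Wiberg bond order in the IAO basis.

I pick three distances to follow in the molecule: C7 to H6, C7 to C2, N6 to H6. Each comes with a length and a bond order. I take a point near the start of the stretch. In the calculation, at 4% of the stretch of the path in which the bonds change the electronic energy at B3LYP-D3(BJ)/def2-SVP in the gas phase is 38.3 kcal/mol above the minimum at the reactant end of the path, with C7-H6 at 2.01 Å (bond order 0.03), C7-C2 at 1.92 Å (0.85), N6-H6 at 1.01 Å (0.87).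

Next question. Where on this stretch does the energy top out? The transition state lies at 61% of the stretch of the path in which the bonds change. The blind forecast that the transition state would be late does not hold: judged by how far the bond changes have come, the transition state is central.

How high is that top? The calculation gives a barrier of 78.1 kcal/mol in electronic energy above the minimum at the reactant end of the path at B3LYP-D3(BJ)/def2-SVP in the gas phase. Beside it stands a barrier of 85.3 kcal/mol in electronic energy above the minimum at the reactant end of the path at ωB97M-V/def2-TZVP//B3LYP-D3(BJ)/def2-SVP in the gas phase. The blind forecast of 46.0 kcal/mol for the barrier in electronic energy above the minimum at the reactant end of the path at B3LYP-D3(BJ)/def2-SVP in the gas phase came out 32.1 kcal/mol too low.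

Now the two bonds at H6. N6-H6 reaches half of its change at 60% of the stretch of the path in which the bonds change, and C7-H6 reaches half of its change at 60% of that stretch. The blind forecast that N6-H6 would change before C7-H6 along the path stays open: the calculation does not settle it.

And the shape of the whole path? The forecast that the path would run in one stage holds: the path has a single stage.

I walk on past the top. I look at the same three distances again, on the far side. On the computed path, at 75% of the stretch of the path in which the bonds change the electronic energy at B3LYP-D3(BJ)/def2-SVP in the gas phase is 72.4 kcal/mol above the minimum at the reactant end of the path, with C7-H6 at 1.13 Å (bond order 0.78), C7-C2 at 2.48 Å (0.11), N6-H6 at 1.59 Å (0.15). The point at 75% of that stretch is not the path's end: its energy stands 32.7 kcal/mol above the minimum at the product end of the path. For the step as a whole, the calculation has a reaction energy of 39.7 kcal/mol in electronic energy between the minima at the two ends of the path at B3LYP-D3(BJ)/def2-SVP in the gas phase.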